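Let us start with what is on the board: `C[C@@H:6]1[O:3][CH:1]=[C:5]1c1ccc([N+](=O)[O-])cc1` and `CCOC(=O)[C:5]1=[CH:1][O:3][C@H:6]1C`. Each is a four-membered ring of O3, C1, C5 and C6, with a methyl group on C6. The one thing we change is the group on C5: a 4-nitrophenyl group in one molecule, an ethoxycarbonyl group in the other. Both open in the same way, and we write out the 4-nitrophenyl case: `C[C@@H:6]1[O:3][CH:1]=[C:5]1c1ccc([N+](=O)[O-])cc1>>C/[CH:6]=[C:5](/c1ccc([N+](=O)[O-])cc1)[CH:1]=[O:3]`. O3-C6 breaks, O3-C1 rises to a double bond, C1-C5 drops to a single bond and C5-C6 rises to a double bond. The group we vary therefore sits directly on a reacting atom, and it stays attached to that atom from start to finish.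

The forecaster reasoned that O3 would push electron density through C1 into C5 and on into the group there. It reasoned that the ester group would take up this density more efficiently than the aryl group and would stabilise its reactant more. The forecaster expected this push and pull to weaken on the way to the transition state, with the ester member losing more of its stabilisation. The forecaster thought that the 4-nitrophenyl group would lose less and would still spread out the charge building at C5. The forecaster expected the 4-nitrophenyl member to have the lower barrier and guessed a figure for the gap.

Barriers are counted from the minimum at the reactant end of the path; unless something else is named they are given in electronic energy, in the gas phase, at ωB97M-V/def2-TZVP//B3LYP-D3(BJ)/def2-SVP. The blind forecast that the 4-nitrophenyl member would have the lower barrier does not hold: the barrier in electronic energy above the minimum at the reactant end of the path at ωB97M-V/def2-TZVP//B3LYP-D3(BJ)/def2-SVP in the gas phase for the 4-nitrophenyl member, 31.3 kcal/mol, is higher than that for the ethoxycarbonyl member, 28.4 kcal/mol. On the size of the gap, the blind forecast of 1.5 kcal/mol for the gap by which the 4-nitrophenyl member would lie below the other, both barriers taken in electronic energy above the minimum at the reactant end of the path at ωB97M-V/def2-TZVP//B3LYP-D3(BJ)/def2-SVP in the gas phase, came out 4.4 kcal/mol too large. From one member to the other, the barrier in electronic energy above the minimum at the reactant end of the path at ωB97M-V/def2-TZVP//B3LYP-D3(BJ)/def2-SVP in the gas phase of the 4-nitrophenyl member lies 2.9 kcal/mol above that of the ethoxycarbonyl member.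

Now we take each transition state and walk round the reacting atoms. The charges are IAO charges and the bond orders are of Wiberg's kind, in the IAO basis, at B3LYP-D3(BJ)/def2-SVP. Our next question concerns O3-C6, the one bond that breaks. At its oxygen end, the charge on O3 at the transition state of the ethoxycarbonyl member, -0.42 e, and that at the transition state of the 4-nitrophenyl member, -0.41 e, are about the same. At its carbon end, the charge on C6 at the transition state of the ethoxycarbonyl member, 0.16 e, is more positive than that at the transition state of the 4-nitrophenyl member, 0.12 e.

Where along the path do these saddle points stand? The transition state is central in both members.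

And where does the step end? For the ring opening as a whole, the reaction energy in electronic energy between the minima at the two ends of the path at ωB97M-V/def2-TZVP//B3LYP-D3(BJ)/def2-SVP in the gas phase for the ethoxycarbonyl member, -18.8 kcal/mol, and that for the 4-nitrophenyl member, -17.9 kcal/mol, are about the same.

One more pair of numbers belongs on the board. The 4-nitrophenyl member shows a 27.6 kcal/mol barrier in electronic energy above the minimum at the reactant end of the path at B3LYP-D3(BJ)/def2-SVP in the gas phase for the 4-nitrophenyl member. The ethoxycarbonyl member shows a 25.4 kcal/mol barrier in electronic energy above the minimum at the reactant end of the path at B3LYP-D3(BJ)/def2-SVP in the gas phase for the ethoxycarbonyl member.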